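`C=C[N+:7](=[CH2:5])[CH2-:8].N[CH:3]=O`

A vinyl group and two methylene carbons, C5 and C8, sit on N7 in the reaction as drawn, `C=C[N+:7](=[CH2:5])[CH2-:8].N[CH:3]=O>>C=C[N:7]([CH3:5])[CH2:8][C:3](N)=O`, and an amino group and a carbonyl oxygen sit on C3 beside H3. What changes in this step is this: a carbon-carbon bond forms, a carbon-hydrogen bond forms, a carbon-hydrogen bond breaks and a carbon-nitrogen double bond becomes a single bond; the class of this step holds steps that start from two molecules, taken from a public data set and computed anew, that share one pattern of such changes with it. The sorting looks at the changing bonds and at which of them share an atom, at nothing beyond in the molecules; the members hold up to 10 non-hydrogen atoms.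

What are the two molecules? One is an azomethine ylide: N7 carries a formal positive charge and a double bond to C5, and C8, singly bonded to N7, carries a formal negative charge. The other is formamide, whose carbon C3 holds the hydrogen H3.

Which bonds change between them? C8-C3 forms and links the two molecules. C5-H3 forms and C3-H3 breaks, which carries H3 from C3 over to C5. C5-N7 drops to a single bond.

What ring do the reacting atoms make? At the saddle point C3, H3, C5, N7 and C8 form a ring of five atoms.

What is new in the product? C3 bears C8 where H3 stood, C5 is a methyl carbon with the former H3 as its third hydrogen, and N7 is a neutral amine nitrogen holding the vinyl group, that methyl group and C8. The formal charges of the ylide are gone.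

Geometries from B3LYP-D3(BJ)/def2-SVP; on them electronic energies in the gas phase, barriers from the separated molecules. From M06-2X/def2-TZVP to ωB97M-V/def2-TZVP this step's barrier goes from 13.8 kcal/mol to 13.1 kcal/mol: by -0.7 kcal/mol. The 78 steps of its class computed alike show -1.2 kcal/mol in the median for that change, eight of ten between -1.8 kcal/mol and -0.5 kcal/mol: this step lies inside that span. For a next step computed alike expect the barrier at ωB97M-V/def2-TZVP within 0.7 kcal/mol of its barrier at M06-2X/def2-TZVP plus the class's median: it held in eight of ten or more of these steps. This step's own barriers, 13.8 kcal/mol at M06-2X/def2-TZVP and 13.1 kcal/mol at ωB97M-V/def2-TZVP, differ by 0.7 kcal/mol; the class's median added gives a sum of 12.6 kcal/mol, 0.5 kcal/mol away: within the allowance. This step belongs to the 78 steps counted.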